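In `C[C:7]1=[C:4](Oc2ccccc2)[O:6][C:2](=[O:10])[C:1]1=[O:3]>>C[C:7]([C:4](Oc1ccccc1)=[O:6])=[C:1]=[O:3].[C-:2]#[O+:10]` two bonds have to break, O6-C2 and C2-C1, and no bond between atoms that were apart has to be made. As drawn, from left to right, this step is a loss of carbon monoxide from a furan-2,3-dione to an alpha-oxoketene. The reactant `C[C:7]1=[C:4](Oc2ccccc2)[O:6][C:2](=[O:10])[C:1]1=[O:3]` is a five-membered ring of C1, C2, O6, C4 and C7, with O6 as its one oxygen. C4 and C7 are joined by the ring's carbon-carbon double bond; C4 also carries a phenoxy group, and C7 a methyl group. C2 and C1 are neighbours in the ring, and each is a carbonyl carbon. C2 carries O10 and is bonded to O6, as in a cyclic ester. C1 carries O3 and is bonded to C7, as in a ketone. Both breaking bonds end at C2, and C2 leaves with O10 as the second product, `[C-:2]#[O+:10]`, drawn with a negative charge on C2 and a positive charge on O10. C2-O10 rises to a triple bond. The other product, `C[C:7](=[C:1]=[O:3])[C:4](=[O:6])Oc1ccccc1`, is open-chain. In it O6 is bonded to C4 alone, and O6-C4 rises to a double bond. C4 is now the carbonyl carbon of a phenyl ester, with the phenoxy group on it. C7-C4 drops to a single bond. C1-C7 rises to a double bond, and C1 has C7 and O3 as its two neighbours.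

Every structure stays as optimised in the gas phase; a solvent model changes the energy alone; every barrier is taken from the reactant at its lowest located minimum; all barriers rest on electronic energies from B3LYP-D3(BJ)/def2-SVP. In a conductor-like polarizable continuum model of acetonitrile this step's barrier is 23.9 kcal/mol; in the SMD (solvation model based on density) continuum model of acetonitrile it is 24.7 kcal/mol; that makes a shift of +0.8 kcal/mol. In the class as counted, 368 steps, eight of ten shifts lie from +0.9 kcal/mol to +1.5 kcal/mol, around a median of +1.2 kcal/mol; this step belongs to those counted and lies below that span. When a further step of the class is taken up, add 1.2 kcal/mol to the value in the conductor-like model of acetonitrile, and the result estimates that step's barrier in the SMD model of acetonitrile, the margin being 0.3 kcal/mol, the span's greatest distance from the median; the margin is as wide as the shift scatters in the class and says nothing of a model's accuracy. This step's barrier by the rule is 23.9 kcal/mol plus 1.2 kcal/mol, which is 25.1 kcal/mol; computed in the SMD model of acetonitrile, the barrier is 24.7 kcal/mol, a distance of 0.4 kcal/mol, outside the margin; had nothing been added, 0.8 kcal/mol would lie between the two.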